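`C1CC1[C@@H:6]([CH:8]=[CH2:4])[S:3][C:9]#[N:5]`

Let me read the drawing. C6 carries a cyclopropyl ring, a hydrogen, the sulfur S3 and the vinyl group. That vinyl group is C8 and C4, and C4 is its terminal methylene end. S3 is bonded to C9, and C9 is the carbon of a cyano group ending in N5. I write the step down: `C1CC1[C@@H:6]([CH:8]=[CH2:4])[S:3][C:9]#[N:5]>>C1CC1/[CH:6]=[CH:8]\[CH2:4][N:5]=[C:9]=[S:3]`. The bond N5-C4 forms. The bond S3-C6 breaks. C8-C4 drops to a single bond. C6-C8 rises to a double bond. C9-S3 rises to a double bond. C9-N5 drops from a triple to a double bond. S3, C9, N5, C4, C8 and C6 form a ring of six atoms at the transition state.

As drawn, from left to right, this step is a [3,3]-sigmatropic rearrangement of an allylic cyanate or thiocyanate to an isocyanate or isothiocyanate.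

Now I set down what a forecaster expected from these structures. The forecaster reasoned that a single cyclic transition state would carry the whole change. It reasoned that no intermediate would appear. The forecaster thought the cyclopropyl ring on C6 would stabilise developing positive charge. That should loosen S3-C6 and let it stretch ahead of N5-C4. The forecaster expected N5-C4 to form at a long distance, on a primary terminal carbon. The breaking bond should therefore be further along at the saddle point. The forecaster judged the step clearly exothermic, which should keep the transition state from being late. The cyclic array would have to reorganise substantially, so the forecaster expected a central transition state. For the height, the forecaster assumed a moderate barrier, and the cyclopropyl ring should lower it somewhat.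

Now I follow the path. Unless the sentence names something else, read every energy as electronic energy at B3LYP-D3(BJ)/def2-SVP in the gas phase and every barrier as measured from the minimum at the reactant end of the path. By bond order is meant the Wiberg bond order in the IAO basis, by charge the IAO charge. I watch N5-C4 and S3-C6. 2% into the stretch of the path in which the bonds change, the electronic energy at B3LYP-D3(BJ)/def2-SVP in the gas phase stands at 4.9 kcal/mol above the minimum at the reactant end of the path; N5-C4 is 2.90 Å long (bond order 0.02), S3-C6 is 2.01 Å long (0.80).

Where does the transition state lie? The transition state comes at 53% of the stretch of the path in which the bonds change. N5-C4 and S3-C6 are again the bonds to read. 53% into the stretch of the path in which the bonds change, the electronic energy at B3LYP-D3(BJ)/def2-SVP in the gas phase stands at 15.9 kcal/mol above the minimum at the reactant end of the path; N5-C4 is 2.22 Å long (bond order 0.26), S3-C6 is 2.70 Å long (0.26).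

How far have the two bonds come there? The blind forecast that the transition state would be central holds: at the transition state the two forming and breaking bonds stand, on average, at 48% of their change in bond order; under 40% counts as early and over 60% as late, so it is central; the per cent of the stretch measures something else, the place on the way.

Do they change together or one after the other? The blind forecast that S3-C6 would change before N5-C4 along the path holds: along the path N5-C4 lags behind S3-C6. Two marks on the stretch remain. S3-C6 has made half of its change by 35% of the stretch of the path in which the bonds change, and N5-C4 has made half of its change by 68% of that stretch.

How many stages does the path have? The blind forecast that the path would run in one stage holds: the path has a single stage.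

How high is the climb? The climb comes out, in the calculation, as a barrier that comes to 25.4 kcal/mol in electronic energy above the minimum at the reactant end of the path at ωB97M-V/def2-TZVP//B3LYP-D3(BJ)/def2-SVP in the gas phase. The path itself carries a barrier that comes to 15.9 kcal/mol in electronic energy above the minimum at the reactant end of the path at B3LYP-D3(BJ)/def2-SVP in the gas phase. The blind forecast of 25.0 kcal/mol for the barrier in electronic energy above the minimum at the reactant end of the path at B3LYP-D3(BJ)/def2-SVP in the gas phase turned out 9.1 kcal/mol too high.

At 53% of the stretch of the path in which the bonds change, the path is not yet at its end: the energy there lies 28.8 kcal/mol above the minimum at the product end of the path. The calculation gives a -12.9 kcal/mol reaction energy in electronic energy between the minima at the two ends of the path at B3LYP-D3(BJ)/def2-SVP in the gas phase. On the same geometries the more reliable ωB97M-V/def2-TZVP gives this step a reaction energy of -4.3 kcal/mol.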